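`[CH2:3]=[N+:8]=[N-:5].N#Cc1cccc([C:9]#[CH:1])c1`

Ring to keep in mind: five atoms, C3, N8, N5, C1 and C9, all of them in the one step drawn here. The reaction is `[CH2:3]=[N+:8]=[N-:5].N#Cc1cccc([C:9]#[CH:1])c1>>N#Cc1cccc([C:9]2=[CH:1][N:5]=[N:8][CH2:3]2)c1`. The step drawn here, read from left to right, is a 1,3-dipolar cycloaddition of a diazo compound to an alkyne.

Reading the left side: `[CH2:3]=[N+:8]=[N-:5]` is a chain of three atoms. C3 is the methylene carbon, N8 is the middle nitrogen with the formal plus charge, and N5 is the terminal nitrogen with the formal minus charge. The other partner, `[CH:1]#[C:9]c1cccc(C#N)c1`, is a benzene ring with the cyano group and the alkyne meta to each other. In the alkyne, C9 is the carbon attached to the benzene ring and C1 is the terminal carbon that carries the hydrogen. The cyano group looks the same on both sides of the arrow.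

Two bonds form: C3-C9 and N5-C1. They tie the two ends of the three-atom chain to the two alkyne carbons, so a ring closes. The right side, `N#Cc1cccc([C:9]2=[CH:1][N:5]=[N:8][CH2:3]2)c1`, has C3 as a ring methylene between N8 and C9, and C1 still carries its hydrogen. C3-N8 is drawn double on the left and drops to a single bond on the right. C9-C1 is drawn triple on the left and double on the right. N8-N5 is drawn double on both sides. Every atom on the left is still there on the right, and no bond is drawn as broken.

The drawing leaves two things open: where along the path the transition state lies, and how high it stands. Conventions for later me, before any numbers. By bond order is meant the Wiberg bond order in the IAO basis, by charge the IAO charge. Also, what follows is electronic energy at B3LYP-D3(BJ)/def2-SVP in the gas phase wherever nothing else is named, with each barrier counted from the complex of the two partners.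

Where does the transition state lie? In the calculation, the transition state comes at 32% of the stretch of the path in which the bonds change. How far have the bond changes come there? Judged by how far the bond changes have come at the transition state, 27% on average (under 40% early, over 60% late), the transition state is early; the per cent of the stretch says where it lies on the way, which is another measure.

Now look at C3 and C9, and at N5 and C1, in that structure: at 32% of the stretch of the path in which the bonds change the electronic energy at B3LYP-D3(BJ)/def2-SVP in the gas phase is 18.0 kcal/mol above the complex of the two partners, with C3-C9 at 2.26 Å (bond order 0.30), N5-C1 at 2.28 Å (0.28).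

How high is the barrier? The climb comes out as a barrier of 18.0 kcal/mol in electronic energy above the complex of the two partners at B3LYP-D3(BJ)/def2-SVP in the gas phase. Right beside it stands a barrier of 19.8 kcal/mol in electronic energy above the complex of the two partners at ωB97M-V/def2-TZVP//B3LYP-D3(BJ)/def2-SVP in the gas phase.

Along the path the bonds change in one stage.

Back to C3-C9 and N5-C1, now on the far side of the transition state: at 96% of the stretch of the path in which the bonds change the electronic energy at B3LYP-D3(BJ)/def2-SVP in the gas phase is 37.8 kcal/mol below the complex of the two partners, with C3-C9 at 1.53 Å (bond order 0.98), N5-C1 at 1.58 Å (1.00). The point at 96% of that stretch is not the path's end: its energy stands 12.9 kcal/mol above the minimum at the product end of the path. The step carries a reaction energy in electronic energy between the minima at the two ends of the path at B3LYP-D3(BJ)/def2-SVP in the gas phase that comes to -50.7 kcal/mol.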